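What does a person mean by "the barrier" of a step, when several numbers get quoted for one saddle point?

Begin with the ring of atoms in which the bonds change, and read it off the reaction as drawn: `CC[c:7]1o[cH:3][cH:8][cH:1]1.CC(=O)OC[CH:2]=[O:9]>>CC[C@:7]12O[C@H:3]([CH:8]=[CH:1]1)[O:9][C@H:2]2COC(C)=O`. Six atoms make up that ring in the exo transition state: C7, C1, C8 and C3 from `CC[c:7]1[cH:1][cH:8][cH:3]o1`, and C2 and O9 from `CC(=O)OC[CH:2]=[O:9]`. The new bonds are C7-C2 and C3-O9. C2-O9 drops to a single bond, C7-C1 drops to a single bond, C8-C3 drops to a single bond, and C1-C8 rises to a double bond.

As drawn, from left to right, this step is a hetero-Diels-Alder reaction of a diene with a heterodienophile.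

So what stays open? How high does this saddle point stand above the two separated molecules? And when someone names that height, does the number stay put once the kind of energy or the level of theory changes?

Fix the convention before any number: energies are given in electronic energy at ωB97M-V/def2-TZVP//B3LYP-D3(BJ)/def2-SVP in the gas phase and a barrier is counted from the separated molecules, unless something else is named. Here the calculation arrives at a barrier of 24.1 kcal/mol at ωB97M-V/def2-TZVP//B3LYP-D3(BJ)/def2-SVP in the gas phase, in electronic energy, above the separated molecules.

That figure is the first rung. Each rung after it keeps the same saddle point and the same two molecules, and changes the kind of energy. With zero-point energy included, the step has a barrier of 25.8 kcal/mol at ωB97M-V/def2-TZVP//B3LYP-D3(BJ)/def2-SVP in the gas phase, in electronic energy with zero-point energy, above the separated molecules. Enthalpy is the next rung, and there the step shows a barrier of 25.1 kcal/mol at ωB97M-V/def2-TZVP//B3LYP-D3(BJ)/def2-SVP in the gas phase, in enthalpy, above the separated molecules. Free energy comes after it, with a barrier of 39.0 kcal/mol at ωB97M-V/def2-TZVP//B3LYP-D3(BJ)/def2-SVP in the gas phase, in free energy (harmonic, 1 atm), above the separated molecules. A separate treatment of the low modes then gives a barrier of 39.9 kcal/mol at ωB97M-V/def2-TZVP//B3LYP-D3(BJ)/def2-SVP in the gas phase, in free energy (low modes after Grimme, 1 atm), above the separated molecules.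

The last rung is the standard state. The standard state of a free energy for dissolved molecules is the reference concentration at which each species is counted. Changing that reference gives a barrier of 37.2 kcal/mol at ωB97M-V/def2-TZVP//B3LYP-D3(BJ)/def2-SVP in the gas phase, in free energy (harmonic, 1 M), above the separated molecules. Beside it stands a barrier of 38.0 kcal/mol at ωB97M-V/def2-TZVP//B3LYP-D3(BJ)/def2-SVP in the gas phase, in free energy (low modes after Grimme, 1 M), above the separated molecules.

Does the level of theory move the figure as well? Keep the geometries and recompute the electronic energies alone. With the saddle point and the minima on both sides kept as optimised at B3LYP-D3(BJ)/def2-SVP, the barrier in electronic energy above the separated molecules in the gas phase comes to 22.0 kcal/mol at B3LYP-D3(BJ)/def2-SVP, 28.6 kcal/mol at B3LYP/6-31G(d), 23.2 kcal/mol at ωB97X-D/def2-SVP, 26.8 kcal/mol at ωB97X-D/def2-TZVP and 24.1 kcal/mol at ωB97M-V/def2-TZVP.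

Each of those levels can also be set against the level of the geometry itself. In that comparison, going from B3LYP-D3(BJ)/def2-SVP to B3LYP/6-31G(d)//B3LYP-D3(BJ)/def2-SVP, in electronic energy in the gas phase, raises the barrier, counted from the separated molecules, by 6.6 kcal/mol. Likewise, going from B3LYP-D3(BJ)/def2-SVP to ωB97X-D/def2-SVP//B3LYP-D3(BJ)/def2-SVP, in electronic energy in the gas phase, raises the barrier, counted from the separated molecules, by 1.2 kcal/mol. In the same way, going from B3LYP-D3(BJ)/def2-SVP to ωB97X-D/def2-TZVP//B3LYP-D3(BJ)/def2-SVP, in electronic energy in the gas phase, raises the barrier, counted from the separated molecules, by 4.8 kcal/mol.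

Where does the step lead, then? The path has a 9.4 kcal/mol reaction energy at B3LYP-D3(BJ)/def2-SVP in the gas phase, in electronic energy, between the minima at the two ends of the path. The step shows a 3.4 kcal/mol reaction energy at ωB97M-V/def2-TZVP//B3LYP-D3(BJ)/def2-SVP in the gas phase, in electronic energy, between the minima at the two ends of the path.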